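What does the step `C[C:8]#[N+:3][C-:5](c1ccc([N+](=O)[O-])cc1)[CH:2]=[CH2:1]>>C[C:8]1=[N:3][C:5](c2ccc([N+](=O)[O-])cc2)=[CH:2][CH2:1]1` do to its bonds, atom by atom?

A methyl group sits on C8 and a para-nitrophenyl group on C5, and C5 also carries the vinyl group, in which C2 bears one hydrogen and C1, the methylene end, bears two.

The step drawn here, read from left to right, is a 1,5-electrocyclisation of a C-vinyl nitrile ylide.

On the left stands an open chain, C8, N3, C5, C2, C1, with no ring in it beyond the benzene ring of the aryl group. N3 carries a formal positive charge, is triply bonded to C8 and singly bonded to C5. C5 carries a formal negative charge. On the right stands a five-membered ring of four carbons and one nitrogen, with the methyl and para-nitrophenyl groups as its substituents.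

C8-C1 is the new bond, and it closes the ring by joining the methyl-bearing carbon to the methylene end. The drawing breaks no bond outright. C8-N3 is drawn triple on the left and double on the right. C2-C1 drops to a single bond. C5-C2 rises to a double bond. The formal charges on N3 and C5 are gone on the right. C1 is now a ring methylene, with two hydrogens and single bonds to C8 and C2. C8 has the methyl group, N3 and C1 as its three neighbours, and C5 has the aryl group, N3 and C2.

The comparison is of electronic energies in the gas phase; one set of geometries, optimised at B3LYP-D3(BJ)/def2-SVP, serves both levels; reaction energies are differences between the reactant and the product, each at its lowest located minimum.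

The reaction energy of this step is -42.1 kcal/mol at B3LYP-D3(BJ)/def2-SVP, -52.0 kcal/mol at ωB97M-V/def2-TZVP: a shift of -9.9 kcal/mol.

In this class, with 99 steps counted, the same change of level shifts the reaction energy by -8.9 kcal/mol in the median, by -9.8 kcal/mol to -7.5 kcal/mol in eight of ten; this step, one of those counted, lies under that span.

Given a further step of the class, the class's rule gives that step's reaction energy at ωB97M-V/def2-TZVP as the one at B3LYP-D3(BJ)/def2-SVP less 8.9 kcal/mol, with a margin of 1.4 kcal/mol, that span's farthest reach from its median; the margin is on the shift between the two levels alone, not on how accurate either level is.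

Applied to this step, the rule turns -42.1 kcal/mol into -51.0 kcal/mol (less 8.9 kcal/mol); at ωB97M-V/def2-TZVP the calculation gives -52.0 kcal/mol; the two values lie 1.0 kcal/mol apart, inside the margin; a step beyond the span's end nearer the median can still lie inside the margin, which is the span's longer side.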